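The bonds to be made and broken stand in `CCC[CH2:1][OH:6].COC(OC)[CH:2]=[O:9]>>CCC[CH:1]=[O:6].COC(OC)[CH2:2][OH:9]`: H1-C1 and O6-H6 break, and H1-C2 and H6-O9 form. The step drawn here, read from left to right, is an uncatalysed transfer of two hydrogens from an alcohol to a carbonyl group.

In `CCC[CH2:1][OH:6]`, C1 carries H1 and O6, and O6 carries H6; C1 stands at the end of a chain of four carbons. In `COC(OC)[CH:2]=[O:9]`, C2 is the carbonyl carbon, double-bonded to O9 and joined to the carbon that bears the two methoxy groups. One hydrogen thus passes from carbon to carbon, H1 from C1 to C2, and the other from oxygen to oxygen, H6 from O6 to O9. C1-O6 rises to a double bond in `CCCC=O`, and C2-O9 drops to a single bond in `COC(CO)OC`. The chain and the methoxy groups stay as drawn on both sides.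

The saddle point of this step and the minima on both sides were optimised at B3LYP-D3(BJ)/def2-SVP; every other level enters as a single point on those geometries. How high does the barrier come out at the geometry's own level? What do the other two levels give for the same saddle point, and how far does each number lie from the first?

The setting, unless another is named: electronic energy, B3LYP-D3(BJ)/def2-SVP, the gas phase, with a barrier measured from the separated molecules. For the optimised saddle point, the calculation arrives at a barrier of 16.4 kcal/mol at B3LYP-D3(BJ)/def2-SVP in the gas phase, in electronic energy, above the separated molecules. The next level keeps the functional and changes the basis set. Its single point gives a barrier of 19.5 kcal/mol at B3LYP-D3(BJ)/6-31G(d)//B3LYP-D3(BJ)/def2-SVP in the gas phase, in electronic energy, above the separated molecules. The remaining level differs in both functional and basis set. With this single point the calculation reaches a barrier of 23.7 kcal/mol at ωB97X-D/6-311+G(d,p)//B3LYP-D3(BJ)/def2-SVP in the gas phase, in electronic energy, above the separated molecules.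

Where do `CCCC=O` and `COC(CO)OC` lie relative to the reactants? The geometry's own level returns a -6.7 kcal/mol reaction energy at B3LYP-D3(BJ)/def2-SVP in the gas phase, in electronic energy, between the separate, relaxed molecules of the two sides. The single point with the changed basis set brings a -6.7 kcal/mol reaction energy at B3LYP-D3(BJ)/6-31G(d)//B3LYP-D3(BJ)/def2-SVP in the gas phase, in electronic energy, between the separate, relaxed molecules of the two sides. The single point with both changed brings a -6.5 kcal/mol reaction energy at ωB97X-D/6-311+G(d,p)//B3LYP-D3(BJ)/def2-SVP in the gas phase, in electronic energy, between the separate, relaxed molecules of the two sides.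

The comparison that remains concerns this one saddle point and these three levels. Which way, and by how much, does each single-point barrier differ from the one at the geometry's own level? Taking the changed basis set again, from B3LYP-D3(BJ)/def2-SVP to B3LYP-D3(BJ)/6-31G(d)//B3LYP-D3(BJ)/def2-SVP the barrier, counted from the separated molecules, rises by 3.1 kcal/mol; both barriers are in electronic energy in the gas phase. For the single point with both changed, from B3LYP-D3(BJ)/def2-SVP to ωB97X-D/6-311+G(d,p)//B3LYP-D3(BJ)/def2-SVP the barrier, counted from the separated molecules, rises by 7.3 kcal/mol; both barriers are in electronic energy in the gas phase.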